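`CO[C:8]1=[CH:4][C:6](=O)[C@H:9]1Cl>>CO/[C:8]([CH:4]=[C:6]=O)=[CH:9]\Cl`

`CO[C:8]1=[CH:4][C:6](=O)[C@H:9]1CC#N>>CO/[C:8]([CH:4]=[C:6]=O)=[CH:9]\CC#N`

The two reactions shown share their class: either one, taken from left to right as drawn, is an electrocyclic ring opening of a cyclobutenone to a vinylketene.

The single change between the two structures is the group on C9: a chlorine atom in the chloro member, a cyanomethyl group in the cyanomethyl member. On each left-hand side stands a cyclobutenone, a four-membered ring of carbon atoms bearing a methoxy group and a carbonyl oxygen. Its ring atoms run from the carbonyl carbon C6 through C9 and C8 to C4, with a double bond between C8 and C4. On each right-hand side stands an open-chain vinylketene, its ketene unit made up of C4, C6 and the oxygen. The same bonds change in both members. C6-C9 breaks, and the ring is gone. C4-C8 drops to a single bond. C6-C4 rises to a double bond, and C8-C9 rises to a double bond. The changed group stands on C9 on both sides, an atom whose bonds change: on the left-hand side C9 is one end of the bond that breaks, on the right-hand side one end of the new double bond to C8. In the chloro member the chlorine atom is bonded directly to C9. In the cyanomethyl member a methylene carbon is bonded to C9, and the cyano group stands one atom further off.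

Neither the kind of energy nor the medium changes: each number is an electronic reaction energy in the gas phase; lower means more negative or less positive, and a lower member is named only where the two differ by more than 1.0 kcal/mol; for both members the reaction energy is taken between the reactant and the product, each at its lowest located minimum, right-hand side less left-hand side; at neither level is a structure relaxed again: reactants and products stand as optimised at B3LYP-D3(BJ)/def2-SVP. At B3LYP/def2-SVP the chloro member shows a reaction energy of 6.6 kcal/mol, the cyanomethyl member one of 4.8 kcal/mol; the two differ by 1.8 kcal/mol, with the cyanomethyl member the lower. The reaction energies at B3LYP-D3(BJ)/def2-SVP are 6.4 kcal/mol (the chloro member) and 4.7 kcal/mol (the cyanomethyl member): a difference of 1.7 kcal/mol, and the cyanomethyl member lies lower. The difference, the cyanomethyl member's reaction energy less the chloro member's, is itself a reaction energy: that of a formal exchange, the cyanomethyl member's reaction run forwards and the chloro member's run backwards. From B3LYP/def2-SVP to B3LYP-D3(BJ)/def2-SVP, -0.2 kcal/mol is the shift of the chloro member's reaction energy and -0.1 kcal/mol that of the cyanomethyl member's; the difference reads -1.8 kcal/mol at B3LYP/def2-SVP and -1.7 kcal/mol at B3LYP-D3(BJ)/def2-SVP and so changes by 0.1 kcal/mol. The count for this class covers 350 pairs built from 307 reactions: signs aside, the median is 0.6 kcal/mol for a reaction energy's shift and 0.4 kcal/mol for a difference's change, and 0.8 kcal/mol bounds the change in eight pairs out of ten; for the 253 pairs that can be ranked at B3LYP/def2-SVP, the ranking at B3LYP-D3(BJ)/def2-SVP is the same in 238, reversed in none and too close to call in 15; this pair is part of that count. In the case of one more pair from this class, take the difference at B3LYP-D3(BJ)/def2-SVP to be its value at B3LYP/def2-SVP: within 0.8 kcal/mol of that value eight times out of ten; the ranking is kept in 238 of 253 ranked pairs; the 0.4 kcal/mol of a difference compares with 0.6 kcal/mol for a reaction energy on its own: larger, though not double; what is measured is the change of level, not the error of either level. Held against that rule, this pair's difference changes by 0.1 kcal/mol, within the rule's 0.8 kcal/mol; the ranking is the same both times: the cyanomethyl member lies lower at B3LYP/def2-SVP and at B3LYP-D3(BJ)/def2-SVP.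

How often such an estimate holds was counted on some computed cases of the class; for further cases it may hold less often.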